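`C[C:4](=[O:5])[CH:10]=[C:2]=[O:9].COC[CH:1]=[O:8]>>COC[C@H:1]1[O:5][C:4](C)=[CH:10][C:2](=[O:9])[O:8]1`

`Cl[C:4]([CH:10]=[C:2]=[O:9])=[O:5].COC[CH:1]=[O:8]>>COC[C@H:1]1[O:5][C:4](Cl)=[CH:10][C:2](=[O:9])[O:8]1`

The pair shown is made of two reactions of a single class: from left to right as drawn, a [4+2] cycloaddition of an alpha-oxoketene with a carbonyl compound to a 1,3-dioxin-4-one each time.

Both the methyl member and the chloro member take the same aldehyde as one molecule on the left-hand side, with C1 as its carbonyl carbon and O8 as its carbonyl oxygen. The other molecule on the left-hand side of each is a ketene that carries an acyl group: C2 is the ketene carbon holding O9, C10 is the carbon next to it, and C4 is the carbonyl carbon holding O5. The right-hand side of each is one molecule, a six-membered ring running through C1, O5, C4, C10, C2 and O8, with O9 outside the ring on C2. Two bonds are new there: O5-C1 and C2-O8. No bond is gone outright. C1-O8 drops to a single bond, O5-C4 drops to a single bond, C10-C2 drops to a single bond, and C4-C10 rises to a double bond. The one group changed is the substituent on C4: a methyl group in the methyl member, a chlorine atom in the chloro member. On both sides of each reaction it sits directly on C4, an atom whose bonds change.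

One definition serves both members: right-hand side less left-hand side, taken between the separate, relaxed molecules of the two sides; lower means more negative or less positive, and a lower member is named only where the two differ by more than 1.0 kcal/mol; the same structures, those optimised at B3LYP-D3(BJ)/def2-SVP, are used at both levels; gas phase and electronic energy are common to the four reaction energies.

At B3LYP-D3(BJ)/def2-SVP the methyl member shows a reaction energy of -35.3 kcal/mol, the chloro member one of -23.0 kcal/mol; the methyl member's reaction energy is the lower of the two, by 12.3 kcal/mol.

At ωB97M-V/def2-TZVP the reaction energy of the methyl member is -33.5 kcal/mol and that of the chloro member -23.1 kcal/mol: the methyl member is lower in reaction energy by 10.4 kcal/mol.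

The difference, the chloro member's reaction energy less the methyl member's, is itself a reaction energy: that of a formal exchange, the chloro member's reaction run forwards and the methyl member's run backwards.

From B3LYP-D3(BJ)/def2-SVP to ωB97M-V/def2-TZVP, +1.8 kcal/mol is the shift of the methyl member's reaction energy and -0.1 kcal/mol that of the chloro member's; that takes the difference from +12.3 kcal/mol to +10.4 kcal/mol: a change of 1.9 kcal/mol.

Within the class (824 counted pairs from 468 reactions), 0.6 kcal/mol is the median size of a difference's change, 1.3 kcal/mol that of a reaction energy's shift; in eight pairs out of ten the change is 1.4 kcal/mol or less; a lower member can be named at B3LYP-D3(BJ)/def2-SVP in 551 pairs: at ωB97M-V/def2-TZVP the same member is lower in 472, the other in 1, and the call is too close in 78; this pair was itself counted.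

For a pair of the class that was not counted, take the difference at ωB97M-V/def2-TZVP to be its value at B3LYP-D3(BJ)/def2-SVP: within 1.4 kcal/mol of that value eight times out of ten; of the 551 ranked pairs the ranking survives in 472; single reaction energies are shifted at least twice as much, 1.3 kcal/mol against 0.6 kcal/mol in the median; the 1.4 kcal/mol reflects how the differences scatter, not how accurate either level is.

For this pair the rule is off by 1.9 kcal/mol, a miss outside the 1.4 kcal/mol that covers eight pairs in ten; the methyl member stays the lower member, at B3LYP-D3(BJ)/def2-SVP and at ωB97M-V/def2-TZVP.

How often such an estimate holds was counted on some computed cases of the class; for further cases it may hold less often.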